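`C[C:4]#[N+:8][C-:6](c1ccc(Cl)cc1)[CH:1]=[CH2:3]`

As drawn, a methyl group sits on C4, a para-chlorophenyl group sits on C6, C1 carries one hydrogen, and C3 is a methylene end: `C[C:4]#[N+:8][C-:6](c1ccc(Cl)cc1)[CH:1]=[CH2:3]>>C[C:4]1=[N:8][C:6](c2ccc(Cl)cc2)=[CH:1][CH2:3]1`.

As drawn, from left to right, this step is a 1,5-electrocyclisation of a C-vinyl nitrile ylide.

What is the reactant? Its chain starts at the methyl group and reaches C4, which is triply bonded to N8. From N8 a single bond leads to C6. C6 carries the aryl group and is singly bonded to C1, and C1 is doubly bonded to C3. N8 has a formal positive charge and C6 a formal negative charge. These two charges stand on neighbouring atoms, and the molecule as a whole is neutral. The one ring in it is the benzene ring of the aryl group, and none of that ring's bonds changes in this step.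

Which atoms are to be joined? The chain of reacting atoms runs C4, N8, C6, C1, C3, and its two ends are C4 and C3. In the reactant these two atoms share no bond.

Which bonds change? C4-C3 forms, and it is the one new bond of the step. No bond breaks. C4-N8 drops to a double bond. C1-C3 drops to a single bond. C6-C1 rises to a double bond. C6-N8 is drawn single on both sides.

What is new in the product? The product, `C[C:4]1=[N:8][C:6](c2ccc(Cl)cc2)=[CH:1][CH2:3]1`, has a ring of five atoms, closed by C4-C3. In this ring C4 still bears its methyl group, C6 its aryl group and C1 its hydrogen, C3 is a ring methylene, and N8 bears no substituent. Both formal charges are gone.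

Counted from the reactant at its lowest located minimum; in this class one molecule passes through the saddle point; all at B3LYP-D3(BJ)/def2-SVP, geometries and harmonic frequencies too, as an ideal gas at 298.15 K and 1 atm. Added here are the changes in zero-point energy and thermal enthalpy and the entropy term, which is minus the temperature times the change in entropy. 11.4 kcal/mol in electronic energy, 12.1 kcal/mol in free energy: a correction of +0.7 kcal/mol. By itself the entropy term is +1.9 kcal/mol: on one molecule's way to the saddle point, translation and nearly all rotation stay as they were. Four in five of 66 counted reactions of the class show a correction from -0.2 kcal/mol to +1.0 kcal/mol, median +0.7 kcal/mol; here it lies inside that range. Among these reactions a correction of +0.7 kcal/mol brought the electronic barrier to the one in free energy, within a margin of 0.9 kcal/mol, in at least four cases in five. 11.4 kcal/mol plus 0.7 kcal/mol makes 12.1 kcal/mol; computed: 12.1 kcal/mol; the gap, 0.0 kcal/mol, lies inside the margin.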